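Three bonds are at stake in `CO[B:8](OC)[CH2:2]/[CH:5]=[CH:6]/Cl.C[CH:3]=[O:4]>>CO[B:8](OC)[O:4][C@H:3](C)[C@@H:6](Cl)[CH:5]=[CH2:2]`: C6-C3 and B8-O4 form, and C2-B8 breaks.

As drawn, from left to right, this step is an allylboration of an aldehyde.

What stands on the left? One molecule is a boronic ester. B8 carries two methoxy groups and the methylene carbon C2. C2 is joined to C5, C5 is double-bonded to C6, and C6 carries a chlorine atom, drawn trans to C2 across that double bond. The other molecule is acetaldehyde: O4 is double-bonded to C3, and C3 carries a methyl group and a hydrogen.

What stands on the right? The product is a single molecule, a borate ester. B8 is bound to three oxygen atoms, O4 and the two of the methoxy groups.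

What sits at the carbons of the new bond? C3 carries O4, a methyl group, a hydrogen and C6. C6 carries a chlorine atom, a hydrogen, C3 and C5. Both are stereocentres, each drawn with a defined configuration.

What becomes of the remaining bonds of the chain and the carbonyl group? C5-C2 rises to a double bond, which leaves C2 as a terminal methylene group. C6-C5 drops to a single bond, and O4-C3 drops to a single bond.

The comparison is of electronic energies in the gas phase; the geometries come from B3LYP-D3(BJ)/def2-SVP and stay the same at both levels; each reaction energy is taken between the separate, relaxed molecules of the two sides. The reaction energy of this step is -46.2 kcal/mol at B3LYP-D3(BJ)/def2-SVP, -40.3 kcal/mol at B3LYP-D3(BJ)/def2-TZVP: the reaction energy shifts by +5.9 kcal/mol. In this class, with 98 steps counted, the shift has its median at +6.1 kcal/mol; +5.1 kcal/mol to +6.9 kcal/mol holds eight of ten; this step, one of those counted, lies inside that span. As to a further step of the class, the reaction energy at B3LYP-D3(BJ)/def2-TZVP is estimated as the one at B3LYP-D3(BJ)/def2-SVP plus 6.1 kcal/mol, give or take 1.0 kcal/mol (how far the span above reaches from its median); what the margin covers is the shift's spread among the counted steps, not the error of either level. For this step the rule yields -46.2 kcal/mol plus 6.1 kcal/mol, that is -40.1 kcal/mol; at B3LYP-D3(BJ)/def2-TZVP the calculation gives -40.3 kcal/mol; the difference, 0.2 kcal/mol, is inside the margin.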